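`CCC(=O)[C:1](=[CH2:4])[CH2:5][Se@@:6](C)=[O:8]`

How can one and the same saddle point have several barriers?

Start with the ring of five atoms in which the bonds change, C4, C1, C5, Se6 and O8, and with the step itself: `CCC(=O)[C:1](=[CH2:4])[CH2:5][Se@@:6](C)=[O:8]>>CCC(=O)[C:1]([CH2:4][O:8][Se:6]C)=[CH2:5]`. The step drawn here, read from left to right, is a [2,3]-sigmatropic rearrangement of an allylic sulfoxide or selenoxide (the Mislow-Evans type). Read the left side atom by atom. C5 is a methylene carbon that joins C1 to Se6. Se6 carries a methyl group and a double bond to O8. C1 carries a double bond to the methylene end C4, and it also bears the ketone group, which is drawn alike on both sides. Now read the right side. O8 is bonded to both C4 and Se6, selenium keeps its methyl group, and C5 has become a methylene end on C1. C4-O8 is the new bond, and C5-Se6 breaks. C1-C5 rises to a double bond, C4-C1 drops to a single bond, and Se6-O8 drops to a single bond.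

Three questions are open. How high does the saddle point lie above the reactant? Does that height change when the energy is taken at another level on the very same geometries? And where does the product stand against the reactant?

A barrier needs a convention before it means anything, and here the level is ωB97M-V/def2-TZVP//B3LYP-D3(BJ)/def2-SVP in the gas phase, energies are told in electronic energy and a barrier is measured from the reactant at its lowest located minimum, save where something else is named. In those terms the step has a barrier that comes to 14.3 kcal/mol above the reactant at its lowest located minimum, in electronic energy at ωB97M-V/def2-TZVP//B3LYP-D3(BJ)/def2-SVP in the gas phase.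

Next, keep the structures and change only the way the energy is evaluated. With the saddle point and the minima on both sides kept as optimised at B3LYP-D3(BJ)/def2-SVP, the barrier in electronic energy above the reactant at its lowest located minimum in the gas phase comes to 8.1 kcal/mol at B3LYP-D3(BJ)/def2-SVP, 11.0 kcal/mol at M06-2X/6-31G(d), 12.6 kcal/mol at ωB97X-D/def2-SVP and 14.3 kcal/mol at ωB97M-V/def2-TZVP. Two of those values can be set against the level of the geometries. With B3LYP-D3(BJ)/def2-SVP as the reference, M06-2X/6-31G(d)//B3LYP-D3(BJ)/def2-SVP gives a barrier, counted from the reactant at its lowest located minimum, that is 2.9 kcal/mol higher, in electronic energy in the gas phase. The second comparison uses the same reference. With B3LYP-D3(BJ)/def2-SVP as the reference, ωB97X-D/def2-SVP//B3LYP-D3(BJ)/def2-SVP gives a barrier, counted from the reactant at its lowest located minimum, that is 4.5 kcal/mol higher, in electronic energy in the gas phase. That is the answer to your question: there is one saddle point and one set of structures, with a barrier for each level, and the level is named beside each number.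

That leaves where the step leads: the product `[CH2:5]=[C:1]([CH2:4][O:8][Se:6]C)C(=O)CC`, with C4-O8 new and C5-Se6 lost. The step has a -11.8 kcal/mol reaction energy between the minima at the two ends of the path, in electronic energy at ωB97M-V/def2-TZVP//B3LYP-D3(BJ)/def2-SVP in the gas phase. It also has a -15.6 kcal/mol reaction energy between the minima at the two ends of the path, in electronic energy at B3LYP-D3(BJ)/def2-SVP in the gas phase.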